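Notes to self on a one-two shift in an amine oxide, `C[N+:6](CO)([O-:7])[CH2:5]O>>C[N:6](CO)[O:7][CH2:5]O`. What sits where, read off the drawing: N6 is a formally cationic nitrogen with four neighbours, namely a methyl group, two hydroxymethyl groups and the formally anionic oxide oxygen O7. C5 is the methylene carbon of one of the two hydroxymethyl groups, so it carries a hydroxyl group of its own. In the product `C[N:6](CO)[O:7][CH2:5]O` the formal charges are gone, N6 has three neighbours, and C5 sits between two oxygens.

Two bonds change. C5-N6 breaks. C5-O7 forms. The nitrogen-oxygen bond is drawn in both reactant and product, so the three reacting atoms make a three-membered ring at the saddle point.

What would one guess from the structures alone? The forecaster reasoned that carbon bridging an intact nitrogen-oxygen bond is an awkward arrangement, so that the transition state should look like a pair of fragments held side by side. It reasoned that nitrogen would keep the electrons of the breaking bond, and that C5 would become cationic or radical-like. The forecaster argued that a lone pair of the hydroxyl group on C5 could delocalise onto that carbon, which should ease the barrier compared with a plain methyl shift. The forecaster concluded that C5 should be detached from N6 to a greater degree than it is attached to O7, with both distances expected to be stretched. For the barrier it expected something high but not extreme.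

Now the geometry of the saddle point. The calculation gives 1.98 Å for C5-O7 and 1.93 Å for C5-N6 at the transition state. On the forming bond, the forecast of 2.05 Å for C5-O7 came out 0.07 Å too long, which counts as a hit. On the breaking bond, the forecast of 2.10 Å for C5-N6 came out 0.17 Å too long.

Distances alone do not tell how far each bond has changed, so bond orders are needed, and a convention for them: the charges are IAO charges and the bond orders are of Wiberg's kind, in the IAO basis, at B3LYP-D3(BJ)/def2-SVP on the data set's geometries. The calculation finds C5-N6 with a bond order of 0.39 at the transition state and C5-O7 with a bond order of 0.33. As shares of the change between reactant and product: C5-N6 has made 57% of its change in bond order, and C5-O7 has made 31% of its change in bond order. On which of the two is further along: the blind forecast that C5-N6 would be further along than C5-O7 at the transition state holds: C5-N6 is further along than C5-O7 at the transition state. For the two bonds as a pair, on average the two forming and breaking bonds stand at 44% of their change in bond order at the transition state, and this is a central transition state. The same analysis gives a synchronicity of 0.70 at the transition state.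

How is charge spread over the three-membered ring? The calculation puts C5 with a charge of 0.16 e at the transition state, N6 with a charge of -0.02 e and O7 with a charge of -0.61 e.

Only now the energies. Convention for everything below: energies are given in electronic energy at B3LYP-D3/TZVP in the gas phase, unless something else is named, and a barrier is counted from the reactant as the data set optimised it on its own. The energies are the RGD1 data set's own, at B3LYP-D3/TZVP; the set assigned the saddle point to this reaction with a trained classifier and reports no path followed from it at a DFT level; bond orders and charges are ours, at B3LYP-D3(BJ)/def2-SVP on the data set's geometries. How high is the climb? The calculation gives a barrier of 56.4 kcal/mol in electronic energy at B3LYP-D3/TZVP in the gas phase (above the reactant as the data set optimised it on its own). On the height of the barrier: the blind forecast of 38.0 kcal/mol for the barrier in electronic energy at B3LYP-D3/TZVP in the gas phase (above the reactant as the data set optimised it on its own) came out 18.4 kcal/mol too low. For the two sides set against each other the calculation gives a reaction energy of -9.2 kcal/mol in electronic energy at B3LYP-D3/TZVP in the gas phase (between the molecules of the two sides, each as the data set optimised it on its own). For the way back, from the hydroxylamine ether to the amine oxide, it gives a reverse barrier of 65.6 kcal/mol in electronic energy at B3LYP-D3/TZVP in the gas phase (above the product as the data set optimised it on its own).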